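How high is the barrier when this rhodium hydride hands its hydrogen to the alkene it holds? The step reads `[RhH:4]<-1(<-[P](C)(C)c2ccccc2)(<-[CH2:1]=[CH:3]1[C@@H](OC/C=C/c1ccc(cc1)O)c1ccc(O)cc1)(<-[C-]#[O+])<-[C-]#[O+]>>[Rh:4](<-[C-]#[O+])([C@@H:3]([C@@H](OC/C=C/c1ccc(cc1)O)c1ccc(O)cc1)[CH3:1])(<-[P](c1ccccc1)(C)C)<-[C-]#[O+]`. As drawn, the step is an insertion of an alkene into a rhodium-hydrogen bond that gives the branched alkyl. In the drawing C1-H4 forms while Rh4-H4 and Rh4-C1 break. Rh4 carries H4 directly and holds the alkene side-on through C1 and C3, where C1 is the terminal carbon and C3 bears a carbon with a hydroxyphenyl ring and an ether arm, and that arm ends in a second hydroxyphenyl ring. The ligands on Rh4 at the start include dimethylphenylphosphine and two carbon monoxide ligands. Behind geometries and energies stands a neural network potential named OrbMol v2. The alkene starts turned across the bond from Rh4 to H4 and must line up on the way.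

A forecaster was given the drawing, the type of step and a note on the start, and no number. The forecaster read the start as a saturated rhodium hydride with the alkene lying in the equatorial plane and the hydride roughly perpendicular to it, and reasoned that the alkene had to turn about its bond to the metal to bring C1 near H4, giving up some back-donation from the metal. That turning and the cost of opening a vacant site were taken to make up much of the barrier, while the strongly accepting carbonyls were thought to loosen the hydride and the hold on the alkene, keeping the climb low. Sending hydrogen to the terminal C1 left rhodium on the substituted C3, and the forecaster judged that the heavily substituted neighbouring carbon, pushed toward the phosphine and carbonyls, added a little over the linear route. The product was pictured as an unsaturated, roughly square-planar alkyl that gained a carbon-hydrogen bond and a rhodium-carbon bond but lost the hold on the alkene and part of its electron count. Weak contact from a carbon-hydrogen bond or the ether oxygen might recover some of this, yet the congested secondary alkyl was penalised, and the forecaster settled on a step nearly thermoneutral and slightly uphill. The saddle was imagined as a tight ring-like arrangement with the hydrogen still largely on the metal and Rh4-H4 stretched only slightly.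

One arrangement of the ligands was computed. OrbMol v2 was fitted to ωB97M-V/def2-TZVPD; a small network taught at this level on similar steps corrected its electronic energies. Zero-point energy is missing from the electronic energies, while a hydrogen moves in this step. Barriers start from the starting form, as gas-phase electronic energy. The path climbs to a saddle point 10.1 kcal/mol above the start. The path began from a single initial conformer. The guess of 13.0 kcal/mol for the barrier turned out 2.9 kcal/mol too high. The end lies 9.8 kcal/mol below the start, and the guess for end minus start, 1.0 kcal/mol, lay 10.8 kcal/mol too high. Rh4-H4 passes from 1.57 Å in the starting form to 1.63 Å at the top of the barrier, and C1-H4 runs from 1.61 Å at the top of the barrier to 1.09 Å in the final form. Rh4-C1 is 2.28 Å at the top of the barrier, and at the top of the barrier Rh4-C3 stands at 2.17 Å. In the starting form C3-C1 is 1.37 Å, at the top of the barrier 1.41 Å, in the final form 1.53 Å. At the top of the barrier the angle C3-Rh4-H4 comes to 79°, and at the top of the barrier the angle Rh4-H4-C1 comes to 90°. The forecast of 1.70 Å for C1-H4 at the saddle proved 0.09 Å too long, and for Rh4-H4 in the transition state the guess, 1.63 Å, equals what was computed.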